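`Fc1c(F)c(F)c([N:4]=[N+:8]=[N-:2])c(F)c1F.N#CC[CH:5]=[CH2:7]`

Bonds first. N4-C7 and N2-C5 have to form, and I read them off this drawing: `Fc1c(F)c(F)c([N:4]=[N+:8]=[N-:2])c(F)c1F.N#CC[CH:5]=[CH2:7]>>N#CC[C@H:5]1[N:2]=[N:8][N:4](c2c(F)c(F)c(F)c(F)c2F)[CH2:7]1`. No bond is drawn as breaking. N4-N8 drops to a single bond. C7-C5 drops to a single bond.

The step drawn here, read from left to right, is a 1,3-dipolar cycloaddition of an azide to an alkene.

I take the partners one at a time. The azide is `Fc1c(F)c(F)c([N:4]=[N+:8]=[N-:2])c(F)c1F`. Its chain runs N4, N8, N2. N4 carries the ring, and that ring carries five fluorine atoms. N8 is the middle nitrogen, with the formal positive charge. N2 is the terminal nitrogen, with the formal negative charge. The alkene is `N#CC[CH:5]=[CH2:7]`. C7 is its methylene end. C5 is the inner carbon, and it carries a methylene group joined to the cyano group.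

Now I pair up the atoms. N4, the nitrogen with the ring, has to bond to C7. N2, the terminal nitrogen, has to bond to C5, the carbon with the side chain. I commit to that reading.

The product is `N#CC[C@H:5]1[N:2]=[N:8][N:4](c2c(F)c(F)c(F)c(F)c2F)[CH2:7]1`. As drawn, it holds a ring of five atoms. Going round it, I meet C5, N2, N8, N4 and C7, and then I am back at C5. In this drawing, N2 and N8 are joined by a double bond. The formal charges on N8 and N2 are gone. The cyano side chain stays on C5, and the fluorinated ring stays on N4.

That settles the drawn change. What I still lack is the path between the two ends, so I fix my terms for it.

The setting, unless another is named: electronic energy, B3LYP-D3(BJ)/def2-SVP, the gas phase, with a barrier measured from the complex of the two partners. The charges are IAO charges and the bond orders are of Wiberg's kind, in the IAO basis.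

Where does the transition state lie? The transition state comes at 45% of the stretch of the path in which the bonds change.

How high is it? The calculation gives a barrier of 18.4 kcal/mol in electronic energy above the complex of the two partners at B3LYP-D3(BJ)/def2-SVP in the gas phase. Right beside it I set a barrier of 22.5 kcal/mol in electronic energy above the complex of the two partners at ωB97M-V/def2-TZVP//B3LYP-D3(BJ)/def2-SVP in the gas phase.

Is this transition state early or late? Early or late is judged here by the bond orders: on average the two forming bonds have come 36% of their way at the transition state (early under 40%, late over 60%), which makes it early; the place on the way, in per cent of the stretch, is a second measure. The path has a single stage.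

I follow the path on. My eye is on C7 and N4, then on C5 and N2. 49% into the stretch of the path in which the bonds change, the electronic energy at B3LYP-D3(BJ)/def2-SVP in the gas phase stands at 18.3 kcal/mol above the complex of the two partners; N4-C7 is 2.08 Å long (bond order 0.39), N2-C5 is 2.09 Å long (0.42).

I stay with N4-C7 and N2-C5 for the next look. 98% into that stretch the energy stands at -11.6 kcal/mol; N4-C7 is 1.59 Å long (bond order 0.89), N2-C5 is 1.58 Å long (0.92).

At 98% of that stretch the path is not yet at its end: the energy there lies 7.6 kcal/mol above the minimum at the product end of the path. The step carries a -19.2 kcal/mol reaction energy in electronic energy between the minima at the two ends of the path at B3LYP-D3(BJ)/def2-SVP in the gas phase.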